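Which bonds have to be made and broken in `C[c:2]1[n:6][n:7](-c2cccnc2)[c:5](=O)[o:4]1>>C[C:2]#[N+:6][N-:7]c1cccnc1.O=[C:5]=[O:4]`?

As drawn, from left to right, this step is a loss of carbon dioxide from a 1,3,4-oxadiazol-2(3H)-one to a nitrile imine. Two bonds break, C2-O4 and N7-C5. Every pair of atoms bonded on the product side is already bonded in the reactant, so the drawing shows no bond between a new pair of atoms.

Now take the molecules one at a time. The reactant is a single molecule built on a five-membered ring. Its ring atoms, in order, are C2, N6, N7, C5 and O4. C2 carries a methyl group. N7 carries a pyridine ring, attached through a carbon with one ring carbon between it and the pyridine nitrogen. C5 carries a carbonyl oxygen outside the ring.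

The product side holds two separate molecules. One is an open chain in which C2 is drawn with a triple bond to N6. N6 bears a formal positive charge, and its neighbour N7 bears a formal negative charge. The other molecule consists of C5 and two oxygens, O4 and the carbonyl oxygen, each joined to C5 by a double bond. C5-O4 rises to a double bond.

Electronic energies in the gas phase are used throughout; the two levels differ in how the energy is computed, not in the structures: the geometries are those of B3LYP-D3(BJ)/def2-SVP; reaction energies are differences between the separate, relaxed molecules of the two sides.

This step's reaction energy is 39.3 kcal/mol at B3LYP/def2-SVP and 44.0 kcal/mol at B3LYP-D3(BJ)/def2-SVP: the reaction energy shifts by +4.7 kcal/mol.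

Over 111 counted steps of this class, the shift has a median of +4.6 kcal/mol, eight of ten from +3.9 kcal/mol to +5.1 kcal/mol; this step is among those counted and lies inside that span.

For a further step of this class, the estimate of the reaction energy at B3LYP-D3(BJ)/def2-SVP is the value at B3LYP/def2-SVP plus 4.6 kcal/mol, usually to within 0.7 kcal/mol (how far that span reaches from its median); the margin is on the shift between the two levels alone, not on how accurate either level is.

Worked on this step, 39.3 kcal/mol plus 4.6 kcal/mol makes 43.9 kcal/mol; the calculation at B3LYP-D3(BJ)/def2-SVP has 44.0 kcal/mol; the two values lie 0.1 kcal/mol apart, inside the margin.

How often such an estimate holds was counted on some computed cases of the class; for further cases it may hold less often.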